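`C[C:5](=[O:7])/[CH:2]=[C:3](/c1ccccc1Cl)[CH3:1]`

A: Start with the groups as drawn. In the reactant the carbonyl carbon C5 carries O7, a methyl group and C2. C2 is double-bonded to C3, and C3 carries an ortho-chlorophenyl ring and the methyl carbon C1, which holds H1. Here is the reaction as drawn: `C[C:5](=[O:7])/[CH:2]=[C:3](/c1ccccc1Cl)[CH3:1]>>C/[C:5]([OH:7])=[CH:2]/[C:3](c1ccccc1Cl)=[CH2:1]`.

B: Which bonds must change?

A: H1-C1 breaks and H1-O7 forms. In the drawing C1-C3 rises to a double bond, C2-C5 rises to a double bond, C3-C2 drops to a single bond and C5-O7 drops to a single bond. The step drawn here, read from left to right, is a [1,5] sigmatropic shift of hydrogen from a methyl group, cis to the carbonyl group, to the oxygen of an enone or enal, giving a dienol.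

B: What would one expect from the structures alone?

A: The forecaster mistook C1, which is allylic, for an unactivated carbon, and reasoned that breaking a carbon-hydrogen bond there would be costly. It thought the dienol would lie above the conjugated ketone, and it concluded that the transition state would be late.

B: And the sequence of the bonds?

A: The forecaster assumed that H1 would leave C1 before the bond to O7 was complete, so it expected H1-C1 to change before H1-O7. It expected no intermediate, so the path should run in one stage.

B: And the height of the barrier?

A: The forecaster argued that a weak driving force would raise the barrier. It thought the twisted aryl ring would raise it too.

B: Now the calculation. On what terms do we read it?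

A: What follows is electronic energy at B3LYP-D3(BJ)/def2-SVP in the gas phase, with each barrier counted from the minimum at the reactant end of the path, wherever nothing else is named. Bond orders are Wiberg bond orders in the IAO basis and charges are IAO charges.

B: Take H1 between C1 and O7. How do H1-O7 and H1-C1 stand low on the climb?

A: 6% of the way along the stretch of the path in which the bonds change, the electronic energy at B3LYP-D3(BJ)/def2-SVP in the gas phase lies 9.9 kcal/mol above the minimum at the reactant end of the path; H1-O7 measures 1.81 Å (bond order 0.05), H1-C1 measures 1.10 Å (0.87).

B: Where does the transition state lie?

A: The transition state comes at 44% of the stretch of the path in which the bonds change. The blind forecast that the transition state would be late does not hold: early or late is judged here by the bond orders: on average the two forming and breaking bonds have come 53% of their way at the transition state (early under 40%, late over 60%), which makes it central; the place on the way, in per cent of the stretch, is a second measure.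

B: Do H1-C1 and H1-O7 change together or one after the other?

A: At the transition state, H1-C1 and H1-O7 are about equally far along. The blind forecast that H1-C1 would change before H1-O7 along the path stays open: the calculation does not settle it.

B: How high is that transition state?

A: The calculation gives a barrier that comes to 29.4 kcal/mol above the minimum at the reactant end of the path, in electronic energy at ωB97M-V/def2-TZVP//B3LYP-D3(BJ)/def2-SVP in the gas phase. The path's own figure is a barrier that comes to 26.3 kcal/mol above the minimum at the reactant end of the path, in electronic energy at B3LYP-D3(BJ)/def2-SVP in the gas phase. The blind forecast of 40.0 kcal/mol for the barrier in electronic energy above the minimum at the reactant end of the path at B3LYP-D3(BJ)/def2-SVP in the gas phase proved 13.7 kcal/mol too high.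

B: And H1 beyond the transition state, between O7 and C1?

A: 49% of the way along the stretch of the path in which the bonds change, the electronic energy at B3LYP-D3(BJ)/def2-SVP in the gas phase lies 24.9 kcal/mol above the minimum at the reactant end of the path; H1-O7 measures 1.15 Å (bond order 0.53), H1-C1 measures 1.49 Å (0.31). The path goes on beyond the point at 49% of that stretch: the energy there is still 15.3 kcal/mol above the minimum at the product end of the path. The step has a reaction energy that comes to 9.6 kcal/mol between the minima at the two ends of the path, in electronic energy at B3LYP-D3(BJ)/def2-SVP in the gas phase.

B: And the shape of the path as a whole?

A: The blind forecast that the path would run in one stage holds: the path has a single stage.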